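One bond has to be made and two have to be broken in `CS[C:4](=[S:2])[O:8][CH2:3][CH2:1]C(F)(F)F>>CS[C:4]([SH:2])=[O:8].FC(F)(F)[CH:1]=[CH2:3]`: H1-S2 forms, while H1-C1 and C3-O8 break. The step drawn here, read from left to right, is a Chugaev elimination.

The starting material is `CS[C:4](=[S:2])[O:8][CH2:3][CH2:1]C(F)(F)F`, a single open-chain molecule with no ring and no formal charge. C4 is the carbon that holds the sulfur end together. It carries three things: a methylthio group, a double bond to S2 and a single bond to O8. O8 links C4 to C3. C3 is a methylene carbon with two hydrogens, and it is joined to C1. C1 is the other methylene carbon, and it bears H1, one further hydrogen and the trifluoromethyl group. Read along the chain, the atoms run S2, C4, O8, C3, C1, H1, so the two ends of that run, S2 and H1, are the pair that have to be joined. At the saddle point these reacting atoms form a ring of six atoms.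

The methylthio group stays on C4 and the trifluoromethyl group stays on C1, and the bonds that tie them there are among none of the changes. Three further bonds change their order along with the ones already named. C4-S2 drops to a single bond. O8-C4 rises to a double bond. C1-C3 rises to a double bond. One molecule goes in and two neutral molecules come out, with C3-O8 as the place where they part. The sulfur fragment is `CS[C:4](=[O:8])[SH:2]`, in which C4 now has a carbonyl oxygen and S2 now bears the former H1. The carbon fragment is the alkene `[CH2:3]=[CH:1]C(F)(F)F`, in which C1 now bears one hydrogen beside its trifluoromethyl group and C3 is a terminal methylene end.

Counted from the reactant at its lowest located minimum; in this class one molecule passes through the saddle point; all at B3LYP-D3(BJ)/def2-SVP, geometries and harmonic frequencies too, as an ideal gas at 298.15 K and 1 atm. From electronic to Gibbs free energy a barrier adds three changes: zero-point energy, thermal enthalpy, and entropy times minus the temperature. In electronic energy 41.1 kcal/mol, in free energy 35.8 kcal/mol: this reaction's correction comes to -5.3 kcal/mol. The entropy term alone comes to -0.3 kcal/mol: a single molecule keeps its translation and nearly all its rotation on the way to the saddle point. 109 reactions counted for the class: a median correction of -4.8 kcal/mol, four in five between -5.9 kcal/mol and -3.2 kcal/mol; here it lies inside that range. A margin of 1.6 kcal/mol around the electronic barrier less 4.8 kcal/mol took in at least four in five of these reactions: keep it for a further reaction. 41.1 kcal/mol less 4.8 kcal/mol leaves 36.3 kcal/mol; computed: 35.8 kcal/mol; the gap, 0.5 kcal/mol, lies inside the margin.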